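The case opens with what stands on the reacting atoms as drawn: `Fc1ccc([N:5]=[N+:6]=[N-:9])cc1.N#C[C:4](C#N)=[CH2:3]>>N#C[C:4]1(C#N)[N:9]=[N:6][N:5](c2ccc(F)cc2)[CH2:3]1`. On the azide side, N5 carries the aryl ring, with the fluorine para to that nitrogen; N6 is the central nitrogen, with a formal positive charge; and N9 is the terminal nitrogen, with a formal negative charge and no substituent. On the alkene side, C3 is a methylene end with two hydrogens, while C4 carries both cyano groups and no hydrogen. Reading the labels across the arrow, N5 pairs with the methylene end and N9 with the carbon that bears the cyano groups. Two bonds form, N5-C3 and N9-C4, and C3-C4 and N5-N6 each drop to a single bond. The drawn product holds a five-membered ring of three nitrogens and two carbons, with the aryl ring on N5 and both cyano groups on C4.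

The step drawn here, read from left to right, is a 1,3-dipolar cycloaddition of an azide to an alkene.

The saddle point of this step and the minima on both sides were optimised at B3LYP-D3(BJ)/def2-SVP, the geometry's own level, and B3LYP-D3(BJ)/6-31G(d) and B3LYP-D3(BJ)/def2-TZVP enter as single points on those geometries. What does each of these two single-point levels do to the barrier of this saddle point? How high does the barrier stand at each level? And what is the reaction energy at each? The three levels differ in basis set, so the account takes one basis set after another. The level is B3LYP-D3(BJ)/def2-SVP in the gas phase, the energies are given in electronic energy and a barrier is counted from the separated molecules, unless something else is named.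

For the first of the two single-point levels, the calculation finds that in electronic energy in the gas phase, the change from B3LYP-D3(BJ)/def2-SVP to B3LYP-D3(BJ)/6-31G(d)//B3LYP-D3(BJ)/def2-SVP moves the barrier, counted from the separated molecules, by 0.7 kcal/mol: the two values count as about the same. In the computed result for the second, in electronic energy in the gas phase, the change from B3LYP-D3(BJ)/def2-SVP to B3LYP-D3(BJ)/def2-TZVP//B3LYP-D3(BJ)/def2-SVP raises the barrier, counted from the separated molecules, by 3.7 kcal/mol.

The barriers themselves can now be set down in full. As computed, on the geometries optimised at B3LYP-D3(BJ)/def2-SVP, the saddle point's and those of the minima on both sides, the barrier in electronic energy above the separated molecules in the gas phase comes to 10.7 kcal/mol at B3LYP-D3(BJ)/def2-SVP, 10.0 kcal/mol at B3LYP-D3(BJ)/6-31G(d) and 14.4 kcal/mol at B3LYP-D3(BJ)/def2-TZVP.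

The product side remains, taken level by level. For the geometry's own level, the calculation puts the step at a reaction energy of -16.4 kcal/mol between the separate, relaxed molecules of the two sides, in electronic energy at B3LYP-D3(BJ)/def2-SVP in the gas phase. The first single-point level yields a reaction energy of -17.7 kcal/mol between the separate, relaxed molecules of the two sides, in electronic energy at B3LYP-D3(BJ)/6-31G(d)//B3LYP-D3(BJ)/def2-SVP in the gas phase. The second yields a reaction energy of -10.4 kcal/mol between the separate, relaxed molecules of the two sides, in electronic energy at B3LYP-D3(BJ)/def2-TZVP//B3LYP-D3(BJ)/def2-SVP in the gas phase. Outside that comparison, ωB97M-V/def2-TZVP, which benchmarks usually find more accurate, gives this step a barrier of 15.3 kcal/mol and a reaction energy of -20.2 kcal/mol on the same geometries.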